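How close can someone come to the barrier and the bond lengths of this reaction with only the structures in hand?

Let us begin with what the forecaster could see. It had the drawn structures and the bonds that change, and it had no number from the calculation. Here is the reaction as drawn: `O=S1(=O)CC=Cc2ccc([c:3](c21)[O-:2])Nc1c(=O)c(c1Nc1ccccc1Br)=O.c1(F)ccc([CH2:1][Br:7])cc1>>c1cc([CH2:1][O:2][c:3]2c(Nc3c(c(c3=O)=O)Nc3c(cccc3)Br)ccc3c2S(=O)(CC=C3)=O)ccc1F.[Br-:7]`. As drawn, the step is an SN2 attack on an alkyl halide by an aryloxide. On the left stands the substrate, whose O2 carries the negative charge and sits on the ring carbon C3. Beside it stands the fluorobenzyl bromide, with the methylene carbon C1 bonded to Br7. In the products O2 is bonded to C1 and bromide is an anion. So O2-C1 forms and C1-Br7 breaks.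

The forecaster reasoned that this oxygen would be a poor nucleophile for an oxide. It expected the charge to spread into the ring and to be stabilised by the adjacent sulfone group. It reasoned that the flanking substituents would cost O2 some stabilising contacts when it reached the back of C1. The forecaster judged that the benzylic carbon would be open to attack, and that bromide would be an excellent leaving group. The forecaster expected the barrier of this stabilised anion to exceed that of a simple phenoxide. The forecaster expected a loose transition state because it judged the oxide weak. It also thought the ring would tolerate loose bonding. It expected O2-C1 to be clearly longer than in the final ether, and it expected C1-Br7 to be stretched beyond its length in the reactant.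

Now to the calculation. The source of both geometries and energies is a neural network potential named OrbMol v2. Throughout, gas-phase electronic energy is meant, counted from the complex of the two partners, save where noted.

How high is the step? The calculation finds a 20.7 kcal/mol barrier. The blind forecast of 16.0 kcal/mol for the barrier came out 4.7 kcal/mol too low. The path was traced from a single starting conformer.

And what does the saddle point look like? GFN2-xTB gave both the charges and the Wiberg bond orders. The computed structure has an O2-C1 bond order of 0.41 at the saddle point, a C1-Br7 bond order of 0.35 and a C3-O2 bond order of 1.25. For the angle, the same geometry has O2-C1-Br7 at 169° at the saddle point.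

Take the leaving bromide. The calculation sets C1-Br7 measuring 1.98 Å in the path's first minimum beside C1-Br7 measuring 2.64 Å at the saddle point. The forecast of 2.36 Å for C1-Br7 proved 0.28 Å too short.

Then the new bond to oxygen. The structures give O2-C1 at 1.46 Å in the path's last minimum and O2-C1 measuring 1.91 Å in the transition structure. The forecast of 2.00 Å for O2-C1 proved 0.09 Å too long. The potential imitates ωB97M-V in def2-TZVPD.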